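`C/[CH:8]=[CH:3]/[CH:1]=[CH:4]/CO.C/[CH:7]=[CH:2]/[N+](=O)[O-]>>C[C@@H:8]1[CH:3]=[CH:1][C@H:4](CO)[C@@H:7](C)[C@@H:2]1[N+](=O)[O-]`

`CO/[CH:4]=[CH:1]/[CH:3]=[CH:8]/C.C/[CH:7]=[CH:2]/[N+](=O)[O-]>>CO[C@@H:4]1[CH:1]=[CH:3][C@H:8](C)[C@H:2]([N+](=O)[O-])[C@H:7]1C`

The two reactions drawn here belong to one class: read from left to right, each is a Diels-Alder reaction.

What stays the same in the hydroxymethyl member and the methoxy member: the dienophile, a nitroalkene, and the carbon frame of the diene. In the dienophile, C2 carries the nitro group and C7 a methyl group, with the double bond C2-C7 between them. The diene is a chain of four carbons in the order C8, C3, C1, C4, with double bonds at C8-C3 and C1-C4, and C8 carries a methyl group. Two bonds form in both reactions: C8-C2 and C4-C7. C8-C3, C1-C4 and C2-C7 each drop to a single bond, and C3-C1 rises to a double bond. No atom loses a neighbour. The one group that differs is on C4, an atom that gains a bond. The hydroxymethyl member has a methylene carbon on C4, with the hydroxyl oxygen on that carbon. The methoxy member has its oxygen bonded to C4 itself, with the methyl group on that oxygen. Each product is a cyclohexene, a six-membered ring running C8, C3, C1, C4, C7, C2, with its double bond at C3-C1. On the ring, C8 and C7 carry methyl groups, C2 the nitro group, and C4 the hydroxymethyl group in one product and the methoxy group in the other.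

The energies at both levels rest on the geometries optimised at B3LYP-D3(BJ)/def2-SVP; for either member a barrier is the height above the separated molecules; at 1.0 kcal/mol or less a gap counts as too close to call; the numbers compared are electronic energies in the gas phase. Each member's transition state is the endo one; the exo paths are not compared here. At M06-2X/def2-TZVP one finds a barrier of 14.8 kcal/mol for the hydroxymethyl member and of 16.0 kcal/mol for the methoxy member, a gap of 1.2 kcal/mol with the hydroxymethyl member as the lower. The hydroxymethyl member comes to a barrier of 15.9 kcal/mol at ωB97M-V/def2-TZVP, the methoxy member to one of 17.1 kcal/mol; the gap is 1.2 kcal/mol, and the lower barrier is the hydroxymethyl member's. Set against M06-2X/def2-TZVP, ωB97M-V/def2-TZVP moves the hydroxymethyl member's barrier by +1.1 kcal/mol and the methoxy member's by +1.1 kcal/mol: taken as the methoxy member's barrier less the hydroxymethyl member's, the gap is +1.2 kcal/mol before the change and after, the same to the tenth. For the 3,577 pairs counted in this class, which 3,821 reactions make up, a gap moves by 0.2 kcal/mol in the median where a barrier moves by 0.8 kcal/mol (sizes alone), and by 0.3 kcal/mol or less in eight pairs of ten; among the 1,957 pairs with a called gap at M06-2X/def2-TZVP the order is the same at ωB97M-V/def2-TZVP for 1,832, the other way round for none and too close to call for 125; the count takes in this pair too. When a further pair of the class is taken up, carry the gap over from M06-2X/def2-TZVP to ωB97M-V/def2-TZVP unchanged and allow 0.3 kcal/mol, which covers eight cases of ten; against a gap's 0.2 kcal/mol, a barrier's own median move is 0.8 kcal/mol: twice as much or more; what is counted is what the change of level does to a pair's gap, not the error of either level. The gap of this pair moves by 0.0 kcal/mol, which lies within the 0.3 kcal/mol that covers eight cases of ten; the order of the two holds, with the hydroxymethyl member the lower at M06-2X/def2-TZVP as at ωB97M-V/def2-TZVP.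

How often such an estimate holds was counted on some computed cases of the class; for further cases it may hold less often.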